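`CC(=O)[C:7]#[N+:6][N-:4]C.C[C:8](c1ncco1)=[O:9]`

Which bonds have to be made and which broken, among C7, N4, C8 and O9, in `CC(=O)[C:7]#[N+:6][N-:4]C.C[C:8](c1ncco1)=[O:9]>>CC(=O)[C:7]1=[N:6][N:4](C)[C@:8](C)(c2ncco2)[O:9]1`?

The step drawn here, read from left to right, is a 1,3-dipolar cycloaddition of a nitrile imine to a carbonyl group.

C7-O9 and N4-C8 are the two new bonds on the product side. Neither stands on the left, where the two molecules are separate. No link between two atoms is gone altogether on the right. C7-N6 drops to a double bond, and O9-C8 drops to a single bond.

What are the two molecules on the left? One is the nitrile imine, a chain of C7, N6 and N4 with a triple bond between C7 and N6. It has a formal positive charge on N6 and a formal negative charge on N4. The other is a ketone, with C8 as its carbonyl carbon and O9 as its carbonyl oxygen.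

What stands at the reacting atoms? An acetyl group sits on C7 and a methyl group on N4. C8 carries a methyl group and an oxazole ring, attached through the ring carbon between the nitrogen and the oxygen of that ring.

What stands on the right? There is one molecule, built on a new ring of five atoms: C7, N6, N4, C8 and O9 in that order. It has no formal charges. C8 is a stereocentre, drawn as one enantiomer.

For both reaction energies the reactant side's energy is taken off the product side's: a difference between the separate, relaxed molecules of the two sides; geometries, harmonic frequencies and energies are all computed at B3LYP-D3(BJ)/def2-SVP in the gas phase; in this class two molecules become one.

This step's reaction energy is -47.5 kcal/mol in electronic energy and -43.4 kcal/mol with zero-point energy: a correction of +4.1 kcal/mol.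

The correction is a change in zero-point energy, the energy that every vibration keeps even at absolute zero: two molecules end as one, so free motion has turned into further vibrations, and the product side holds more zero-point energy.

Whatever the class, over 22,029 computed steps in which two molecules become one, the largest with 28 non-hydrogen atoms, around a median of +4.5 kcal/mol, four in five of the corrections lie from +3.4 kcal/mol to +5.6 kcal/mol; a step of an unknown class can go by this: add 4.5 kcal/mol to its electronic reaction energy, give or take 1.1 kcal/mol. That margin comes from the classes counted, most of them cycloadditions, and holds less often outside them.

Among 67 counted steps of this class the median correction is +5.2 kcal/mol; +4.2 kcal/mol to +6.3 kcal/mol holds four in five; this step lies under that range.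

For a further step of the class: add 5.2 kcal/mol to its electronic reaction energy to obtain the one with zero-point energy; margin 1.1 kcal/mol, that range's farthest reach from its median; the margins told here describe the correction's spread, not the reaction energy's accuracy.

Worked on this step, the rule by the count of molecules gives -43.0 kcal/mol; computed: -43.4 kcal/mol; 0.4 kcal/mol apart, inside the count's margin of 1.1 kcal/mol.

The class's rule, worked likewise: -47.5 kcal/mol plus 5.2 kcal/mol gives -42.3 kcal/mol, 1.1 kcal/mol from the computed -43.4 kcal/mol, inside the class's margin of 1.1 kcal/mol; of the two the rule by the count of molecules lands nearer; a step beyond the end of the class's range that lies nearer the median can still lie inside the class's margin, which is that range's longer side.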